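`O=c1oc2cc[c:3]([I:1])cc2cc1-c1ccno1.[Cu:2]<-1(<-[n]2ccc(C(C)(C)C)cc2-c2[n]1ccc(c2)C(C)(C)C)[N:4]1C(=O)CCC1`

On both sides of this step we keep the same bipyridine with its tert-butyl groups, the same lactam ring held through N4, and the same coumarin with its isoxazole ring. Let us put the step on the board, an iodocoumarin meeting a copper bipyridine complex: `O=c1oc2cc[c:3]([I:1])cc2cc1-c1ccno1.[Cu:2]<-1(<-[n]2ccc(C(C)(C)C)cc2-c2[n]1ccc(c2)C(C)(C)C)[N:4]1C(=O)CCC1>>[Cu:2]<-1(<-[n]2ccc(cc2-c2[n]1ccc(c2)C(C)(C)C)C(C)(C)C)([N:4]1CCCC1=O)([I:1])[c:3]1ccc2oc(=O)c(cc2c1)-c1oncc1`. The step is the cleavage of an aryl-halogen bond at a neutral copper complex, an oxidative addition. An arrow in the drawing is a bond whose two electrons come from the ligand. The source of structures and energies is OrbMol v2, which is a neural network potential. The two drawn molecules form a single complex at the start. At the start Cu2 bears di-tert-butylbipyridine and a deprotonated pyrrolidinone. Both ring carbons beside C3 carry hydrogen. The aryl halide is not yet bound to Cu2 at the start, and its approach is part of the climb. In the drawing Cu2-C3 and Cu2-I1 form while C3-I1 breaks. This is one step of the cycle, from a complex treated as already formed. The complex was taken as a singlet throughout.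

The forecaster was given the drawing, the kind of step, the method and a note on the starting form, but no number. The forecaster pictured an electron-rich copper, its filled orbitals pushed up by the anionic lactam nitrogen, though the carbonyl of that ring held back part of the charge. It counted the aryl iodide as a willing partner, with the lactone and the isoxazole pulling density from C3, a weak C3-I1 bond, and no ortho group in the way. The cost, it reasoned, lay in reaching copper(III), a form the metal holds poorly, in a crowded product, and in giving up the contact between arene and complex at the start. From that it judged the barrier substantial, below that of an unactivated arene yet far from small. It placed the product uphill, judging that the new bonds to Cu2 would only partly repay the lost C3-I1 bond and the promotion of the metal. For an uphill step it expected a late saddle point, with Cu2-C3 almost formed and C3-I1 well stretched.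

Now we turn to the calculation and write the energies on the board. OrbMol v2 approximates ωB97M-V/def2-TZVPD; a small network trained at this level on like steps corrected its electronic energies. Zero-point energy is left out of the electronic energies. The zero is the first minimum, in gas-phase electronic energy, if nothing else is said. We pay a 28.2 kcal/mol barrier in electronic energy to reach the top. Just one starting arrangement and conformer of the partners was followed. The same climb comes to a barrier of 26.8 kcal/mol in free energy (298 K, one atmosphere, low modes after Grimme). The thermal terms were taken from the uncorrected potential. The guess of 23.0 kcal/mol for the barrier in electronic energy ended up 5.2 kcal/mol too low. The second minimum sits 21.9 kcal/mol above the first in electronic energy. That leaves 6.3 kcal/mol in electronic energy for the reverse step. In free energy at 298 K, end minus start is 19.4 kcal/mol. The guess for end minus start in electronic energy, 7.0 kcal/mol, turned out 14.9 kcal/mol too low.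

Next we sketch the geometry beside the energies. At the top C3-I1 stands at 2.41 Å; it is 2.09 Å at the outset and 3.05 Å at the finish. For C3-I1 in the transition structure the forecast stood at 2.42 Å, 0.01 Å too long. Cu2-C3 is 2.06 Å at the top and 1.90 Å at the finish. On Cu2-C3 at the saddle the forecaster gave 2.02 Å, which is 0.04 Å too short. Cu2-I1 passes from 2.54 Å at the top to 2.49 Å at the finish. Cu2-N4 runs from 1.97 Å at the top to 1.89 Å at the finish. The angle C3-Cu2-I1 runs from 62° at the top to 87° at the finish. The angle N4-Cu2-C3 is 93° at the top and 85° at the finish. One nitrogen of the chelating ligand is held only loosely by copper once this step has ended.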